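Which way round does this azide add across this alkene, and how high is the barrier for each orientation?

Start with the two drawings, `COC(=O)[N:1]=[N+:3]=[N-:7]` and `CC(=O)[C:6](C)=[CH2:2]`. In the azide the ester group sits on N1, the chain runs on through N3, and N7 at its end bears no group. In the alkene C6 carries a methyl group and an acetyl group, while C2 is a bare methylene end. Each end of the azide chain can bond to each end of the double bond, and that gives the fork.

On the substituted carbon at substituted nitrogen path, `COC(=O)[N:1]=[N+:3]=[N-:7].CC(=O)[C:6](C)=[CH2:2]>>COC(=O)[N:1]1[N:3]=[N:7][CH2:2][C@@:6]1(C)C(C)=O`, N1-C6 forms and N7-C2 forms. On the substituted carbon at terminal nitrogen path, `COC(=O)[N:1]=[N+:3]=[N-:7].CC(=O)[C:6](C)=[CH2:2]>>COC(=O)[N:1]1[N:3]=[N:7][C@:6](C)(C(C)=O)[CH2:2]1`, N1-C2 forms and N7-C6 forms. Two bonds form on each path and a five-membered ring closes. In both products C6-C2 drops to a single bond, and N1-N3 drops to a single bond as well.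

Now think like a forecaster who would see only these structures. The forecaster mistakenly reasoned that N7 would carry the largest share of the filled orbital and N1 the largest share of the empty one, though in an azide the two ends rank the other way round. It expected the acetyl group to polarize the double bond and make C2 the electrophilic end. From its mistaken ranking of the azide's ends, the forecaster judged that N7 with C2 and N1 with C6 would be the matched pairing. On that same premise, the other pairing would be a mismatch at both ends. The forecaster thought that the methyl and acetyl groups on C6, set beside the ester-bearing N1, would offset part of this gain. The forecaster expected that the substituted carbon at substituted nitrogen path would have the lower barrier.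

For the energies, what follows is electronic energy at ωB97M-V/def2-TZVP on geometries from B3LYP-D3(BJ)/def2-SVP in the gas phase, with each barrier counted from the separated molecules, wherever nothing else is named. On the barriers, the blind forecast that the substituted carbon at substituted nitrogen path would have the lower barrier does not hold: the barrier in electronic energy above the separated molecules at ωB97M-V/def2-TZVP//B3LYP-D3(BJ)/def2-SVP in the gas phase on the substituted carbon at terminal nitrogen path, 19.6 kcal/mol, and that on the substituted carbon at substituted nitrogen path, 19.7 kcal/mol, are about the same.

Let us look at the two saddle points. On each path the reacting atoms form a ring of five atoms at the transition state, and the carbonyl group on C6 is s-cis. Begin with the pairing of N1 and C6: N1-C6 at the transition state of the substituted carbon at substituted nitrogen path, 2.23 Å, is longer than N7-C2, 2.04 Å. Now the pairing of N1 and C2: N7-C6 at the transition state of the substituted carbon at terminal nitrogen path, 2.28 Å, is longer than N1-C2, 2.09 Å.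

What separates the two barriers? The barrier in electronic energy above the separated molecules at ωB97M-V/def2-TZVP//B3LYP-D3(BJ)/def2-SVP in the gas phase of the substituted carbon at substituted nitrogen path and that of the substituted carbon at terminal nitrogen path lie 0.1 kcal/mol apart, which counts as about the same. The substituted carbon at terminal nitrogen path and the substituted carbon at substituted nitrogen path lie too close to name a winner.

How far have the forming bonds come by then? The bond orders are of Wiberg's kind, in the IAO basis, at B3LYP-D3(BJ)/def2-SVP. The mean share of their change in bond order that the two forming bonds have made at the transition state of the substituted carbon at terminal nitrogen path, 33%, and that at the transition state of the substituted carbon at substituted nitrogen path, 35%, are about the same. Next, how evenly do the two bonds of each path grow? The synchronicity at the transition state of the substituted carbon at substituted nitrogen path, 0.78, is smaller than that at the transition state of the substituted carbon at terminal nitrogen path, 0.90. And where on the path do these structures stand? The transition state is early in both paths.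

Beyond the saddle points lie the two products, `COC(=O)N1N=NC[C@@]1(C)C(C)=O` and `COC(=O)N1C[C@@](C)(C(C)=O)N=N1`. The reaction energy in electronic energy between the separate, relaxed molecules of the two sides at ωB97M-V/def2-TZVP//B3LYP-D3(BJ)/def2-SVP in the gas phase on the substituted carbon at terminal nitrogen path, -29.6 kcal/mol, and that on the substituted carbon at substituted nitrogen path, -30.3 kcal/mol, are about the same. One comparison remains, taken at the level of the geometries: the barrier in electronic energy above the separated molecules at B3LYP-D3(BJ)/def2-SVP in the gas phase on the substituted carbon at terminal nitrogen path, 12.1 kcal/mol, and that on the substituted carbon at substituted nitrogen path, 11.4 kcal/mol, are about the same.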